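`CC(=O)OCc1ccccc1-[c:3]1[n:5][n:8][n:2](C)[n:1]1`

Notes to self on this ring opening. Start with the drawing. The reactant has a five-membered ring of one carbon and four nitrogens. C3 carries a benzene ring, and that benzene ring has an acetoxymethyl group on the position next to the attachment point. N2 carries a methyl group. N5 and N8 are ring neighbours, and N1 sits between C3 and N2.

The step as drawn is `CC(=O)OCc1ccccc1-[c:3]1[n:5][n:8][n:2](C)[n:1]1>>CC(=O)OCc1ccccc1[C:3]#[N+:1][N-:2]C.[N:5]#[N:8]`. C3-N5 and N2-N8 break. N5 and N8 leave as dinitrogen, and C3, N1 and N2 remain as a three-atom chain. The step drawn here, read from left to right, is a loss of dinitrogen from a 2,5-disubstituted tetrazole to a nitrile imine.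

What to think before any number? From the structures one would expect the ring to give up its stabilization before the gain from the dinitrogen triple bond arrives. The forecaster reasoned that the aryl group on C3 would conjugate with the developing nitrile imine and ease the climb somewhat. It thought that the methyl group on N2 would be electronically neutral. The remote acetoxymethyl group was expected to have a small effect on the energies. For the far end, the forecaster reasoned that dinitrogen would pay back a great deal of energy, but it thought that the charge-separated dipole without its ring stabilization would cost more. The two products should therefore lie above the reactant in electronic energy.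

Now the calculation. Convention for these notes: energies are given in electronic energy at ωB97M-V/def2-TZVP//B3LYP-D3(BJ)/def2-SVP in the gas phase, unless something else is named, and a barrier is counted from the reactant at its lowest located minimum. The saddle point stands at a barrier of 49.5 kcal/mol in electronic energy above the reactant at its lowest located minimum at ωB97M-V/def2-TZVP//B3LYP-D3(BJ)/def2-SVP in the gas phase. The blind forecast of 40.0 kcal/mol for the barrier in electronic energy above the reactant at its lowest located minimum at ωB97M-V/def2-TZVP//B3LYP-D3(BJ)/def2-SVP in the gas phase came out 9.5 kcal/mol too low.

Next question: where does the count start? A second starting point is the minimum at the reactant end of the path, and from there the calculation has a barrier of 49.3 kcal/mol in electronic energy above the minimum at the reactant end of the path at ωB97M-V/def2-TZVP//B3LYP-D3(BJ)/def2-SVP in the gas phase.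

Now the level of theory. With the saddle point and the minima on both sides kept as optimised at B3LYP-D3(BJ)/def2-SVP, the barrier in electronic energy above the reactant at its lowest located minimum in the gas phase comes to 40.8 kcal/mol at B3LYP-D3(BJ)/def2-SVP, 39.8 kcal/mol at B3LYP-D3(BJ)/6-31G(d), 37.6 kcal/mol at B3LYP-D3(BJ)/def2-TZVP, 49.6 kcal/mol at PBE0-D3(BJ)/def2-SVP and 49.5 kcal/mol at ωB97M-V/def2-TZVP. Each shift below is counted against the level of the geometry. To begin, in electronic energy in the gas phase, the change from B3LYP-D3(BJ)/def2-SVP to B3LYP-D3(BJ)/6-31G(d)//B3LYP-D3(BJ)/def2-SVP moves the barrier, counted from the reactant at its lowest located minimum, by 1.0 kcal/mol, which counts as about the same. Next, in electronic energy in the gas phase, the change from B3LYP-D3(BJ)/def2-SVP to B3LYP-D3(BJ)/def2-TZVP//B3LYP-D3(BJ)/def2-SVP lowers the barrier, counted from the reactant at its lowest located minimum, by 3.2 kcal/mol. Finally, in electronic energy in the gas phase, the change from B3LYP-D3(BJ)/def2-SVP to PBE0-D3(BJ)/def2-SVP//B3LYP-D3(BJ)/def2-SVP raises the barrier, counted from the reactant at its lowest located minimum, by 8.8 kcal/mol.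

Where does the step lead? The path closes with a reaction energy in electronic energy between the minima at the two ends of the path at ωB97M-V/def2-TZVP//B3LYP-D3(BJ)/def2-SVP in the gas phase that comes to 22.9 kcal/mol. The calculation also has a reaction energy in electronic energy between the minima at the two ends of the path at B3LYP-D3(BJ)/def2-SVP in the gas phase that comes to 20.3 kcal/mol. The last count is a reaction energy in electronic energy between the separate, relaxed molecules of the two sides at ωB97M-V/def2-TZVP//B3LYP-D3(BJ)/def2-SVP in the gas phase that comes to 24.8 kcal/mol. The blind forecast of 18.0 kcal/mol for the reaction energy in electronic energy between the separate, relaxed molecules of the two sides at ωB97M-V/def2-TZVP//B3LYP-D3(BJ)/def2-SVP in the gas phase came out 6.8 kcal/mol too low.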